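I start with what the drawing tells me. The diene is `[CH2:4]=[CH:8]/[CH:2]=[CH:7]/[N+](=O)[O-]`. Its nitro group sits on C7, one end of the four-carbon chain; the other end, C4, is a plain methylene. The second molecule is `O=C/[CH:3]=[CH:1]/C(F)(F)F`. Its aldehyde group sits on C3 and its trifluoromethyl group on C1.

Now the bonds. C4-C1 forms. C7-C3 forms. C8-C2 rises to a double bond. C4-C8 drops to a single bond. C2-C7 drops to a single bond. C1-C3 drops to a single bond. The product is `O=C[C@H]1[C@H]([N+](=O)[O-])C=CC[C@@H]1C(F)(F)F`, a cyclohexene. At the saddle point the reacting atoms form a ring of six, the diene is s-cis, and the approach is exo.

How high is the barrier? And which number do I mean when I say that? I fix a convention: what follows is electronic energy at ωB97M-V/def2-TZVP on geometries from B3LYP-D3(BJ)/def2-SVP in the gas phase wherever nothing else is named, with each barrier counted from the separated molecules.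

In that convention the calculation gives a barrier in electronic energy above the separated molecules at ωB97M-V/def2-TZVP//B3LYP-D3(BJ)/def2-SVP in the gas phase that comes to 15.3 kcal/mol.

I change the kind of energy, one step at a time. With vibrations at rest included I get a barrier in electronic energy with zero-point energy above the separated molecules at ωB97M-V/def2-TZVP//B3LYP-D3(BJ)/def2-SVP in the gas phase that comes to 17.1 kcal/mol. Next comes a barrier in enthalpy above the separated molecules at ωB97M-V/def2-TZVP//B3LYP-D3(BJ)/def2-SVP in the gas phase that comes to 16.3 kcal/mol. Then the free energy, which is a barrier in free energy (harmonic, 1 atm) above the separated molecules at ωB97M-V/def2-TZVP//B3LYP-D3(BJ)/def2-SVP in the gas phase that comes to 31.0 kcal/mol.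

What about the soft vibrations? In the treatment after Grimme, each vibration's entropy lies between that of a harmonic oscillator and that of a free rotor, closer to the rotor the softer the vibration is, while zero-point energy and enthalpy stay harmonic. With it the same saddle point has a barrier in free energy (low modes after Grimme, 1 atm) above the separated molecules at ωB97M-V/def2-TZVP//B3LYP-D3(BJ)/def2-SVP in the gas phase that comes to 31.8 kcal/mol.

And the standard state? Harmonic modes yield a barrier in free energy (harmonic, 1 M) above the separated molecules at ωB97M-V/def2-TZVP//B3LYP-D3(BJ)/def2-SVP in the gas phase that comes to 29.1 kcal/mol. The Grimme version is a barrier in free energy (low modes after Grimme, 1 M) above the separated molecules at ωB97M-V/def2-TZVP//B3LYP-D3(BJ)/def2-SVP in the gas phase that comes to 30.0 kcal/mol.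

Same saddle point, every time. Now I change the starting point of the count. From where else can I count? From the complex of the two partners I find a barrier in electronic energy above the complex of the two partners at ωB97M-V/def2-TZVP//B3LYP-D3(BJ)/def2-SVP in the gas phase that comes to 19.2 kcal/mol. In free energy, the complex as zero leaves a barrier in free energy (harmonic, 1 atm) above the complex of the two partners at ωB97M-V/def2-TZVP//B3LYP-D3(BJ)/def2-SVP in the gas phase that comes to 22.8 kcal/mol.

How far apart do the two zeros lie at the level of the geometries? There, counted from the complex of the two partners the barrier in electronic energy at B3LYP-D3(BJ)/def2-SVP in the gas phase is 6.9 kcal/mol higher than counted from the separated molecules. The depth of the complex is no sharp number here: in a double-zeta basis close partners borrow each other's basis functions, and that lowers both the complex and the transition state by a few kcal/mol against the separated molecules.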